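`C[C:4](=[O:8])[C:9](C1CCC1)=[C:7]=[O:2].FC(F)(F)[CH:1]=[O:3]>>C[C:4]1=[C:9](C2CCC2)[C:7](=[O:2])[O:3][C@@H:1](C(F)(F)F)[O:8]1`

`C[C:4](=[O:8])[C:9](c1ccccn1)=[C:7]=[O:2].FC(F)(F)[CH:1]=[O:3]>>C[C:4]1=[C:9](c2ccccn2)[C:7](=[O:2])[O:3][C@H:1](C(F)(F)F)[O:8]1`

The pair shown is made of two reactions of a single class: from left to right as drawn, a [4+2] cycloaddition of an alpha-oxoketene with a carbonyl compound to a 1,3-dioxin-4-one each time.

The change from one member to the other is the group on C9: a cyclobutyl ring in the cyclobutyl member, a 2-pyridyl ring, attached at the carbon next to its nitrogen, in the 2-pyridyl member. On the left-hand side of each reaction stand two molecules. One is the alpha-oxoketene, in which C4 bears a methyl group and a double bond to O8, while C9 joins C4 and carries a double bond to C7, and C7 carries a double bond to O2. The other is the carbonyl compound, in which C1 bears a trifluoromethyl group and a hydrogen and has a double bond to O3. The right-hand side of each reaction holds one molecule with a six-membered ring. That ring runs through C4, C9, C7, O3, C1 and O8. Two bonds are new: O8-C1 and C7-O3. Each of C1-O3, O8-C4 and C9-C7 drops to a single bond, and C4-C9 rises to a double bond. On the left-hand side the changed group sits on C9, an atom whose bonds change; on the right-hand side it sits on the same atom, now a ring member between C4 and C7.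

A difference of 1.0 kcal/mol or less is too close to call; above that, the lower reaction energy is the more negative or less positive one; at neither level is a structure relaxed again: reactants and products stand as optimised at B3LYP-D3(BJ)/def2-SVP; right-hand side less left-hand side, taken between the separate, relaxed molecules of the two sides: that is either member's reaction energy; gas phase and electronic energy are common to the four reaction energies.

The cyclobutyl member has a reaction energy of -36.0 kcal/mol at B3LYP-D3(BJ)/def2-SVP, the 2-pyridyl member one of -34.2 kcal/mol, so that the cyclobutyl member lies 1.8 kcal/mol lower.

Taken at ωB97M-V/def2-TZVP, the reaction energy is -34.9 kcal/mol in the cyclobutyl member's case and -32.7 kcal/mol in the 2-pyridyl member's: a difference of 2.2 kcal/mol, and the cyclobutyl member lies lower.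

The difference, the 2-pyridyl member's reaction energy less the cyclobutyl member's, is what a formal exchange would cost or give: the 2-pyridyl member's reaction forwards together with the cyclobutyl member's backwards.

The shifts from B3LYP-D3(BJ)/def2-SVP to ωB97M-V/def2-TZVP are +1.1 kcal/mol (the cyclobutyl member) and +1.5 kcal/mol (the 2-pyridyl member); the difference was +1.8 kcal/mol and becomes +2.2 kcal/mol: a change of 0.4 kcal/mol.

For 824 pairs from 468 reactions of the class, by size, reaction energies shift by 1.3 kcal/mol in the median and differences change by 0.6 kcal/mol; eight in ten differences change by no more than 1.4 kcal/mol; ranking is possible at B3LYP-D3(BJ)/def2-SVP for 551 pairs: at ωB97M-V/def2-TZVP the ranking comes out the same in 472, opposite in 1, too close to call in 78; this pair was itself counted.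

In the case of one more pair from this class, take the difference as it stands at B3LYP-D3(BJ)/def2-SVP and use that value at ωB97M-V/def2-TZVP: eight pairs out of ten stay within 1.4 kcal/mol; in 472 of the 551 ranked pairs the lower member stays the same; one reaction energy alone shifts by 1.3 kcal/mol in the median, at least double the 0.6 kcal/mol of a difference; the accuracy of either level is not what these counts test.

Held against that rule, this pair's difference changes by 0.4 kcal/mol, within the rule's 1.4 kcal/mol; the cyclobutyl member stays the lower member, at B3LYP-D3(BJ)/def2-SVP and at ωB97M-V/def2-TZVP.

How often such an estimate holds was counted on some computed cases of the class; for further cases it may hold less often.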